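What has to change, bond by bond, to turn `C=[C:8](C)[C:5](=O)/[CH:3]=[CH:6]\N` into `C=[C:8](C)[C@H:6](N)[CH:3]=[C:5]=O`, and what does that cost?

Read the structures. In the reactant, C8 is the substituted carbon of an isopropenyl group: it carries a methyl group and a terminal methylene, and it is bonded to the carbonyl carbon C5. C5 is bonded to C3, C3 is double-bonded to C6, and C6 carries the amino group. In the product, C8 sits on C6, which is now a stereocentre bearing the amino group and one hydrogen, and C5 has become the central carbon of a ketene unit.

The whole isopropenyl group therefore changes its point of attachment. C8-C6 forms. C5-C8 breaks. C5-C3 rises to a double bond. C3-C6 drops to a single bond. The four atoms C8, C5, C3 and C6 make up a ring of four atoms at the transition state, with C8 held between C5 and C6.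

How long are the two bonds to C8 at the saddle point? The calculation shows that C5-C8 at the transition state, 1.88 Å, is shorter than C8-C6, 1.99 Å.

How much bonding does C8 keep to each neighbour? A note on definitions: the charges are IAO charges and the bond orders are of Wiberg's kind, in the IAO basis, at B3LYP-D3(BJ)/def2-SVP on the data set's geometries. The calculation gives a C8-C6 bond order of 0.46 at the transition state and a C5-C8 bond order of 0.48. On how far each has come: C8-C6 has made 47% of its change in bond order, and C5-C8 has made 51% of its change in bond order.

What about the two bonds of the backbone? There the calculation gives a C5-C3 bond order of 1.49 and a C3-C6 bond order of 1.11.

Does the migrating carbon carry charge, and what about the carbon it is bonded to in the reactant? The calculation gives a charge of -0.07 e on C8 at the transition state and a charge of 0.36 e on C5.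

Which side does the saddle point look like? By the calculation, the two forming and breaking bonds have made 49% of their change in bond order on average, and the saddle point is central.

Now the energies. Convention for these notes: unless something else is named, an energy here is an electronic energy at B3LYP-D3/TZVP in the gas phase, and a barrier is counted from the reactant as the data set optimised it on its own. The energies are the RGD1 data set's own, at B3LYP-D3/TZVP; the set assigned the saddle point to this reaction with a trained classifier and reports no path followed from it at a DFT level; bond orders and charges are ours, at B3LYP-D3(BJ)/def2-SVP on the data set's geometries.

How high is the climb? The calculation gives a barrier of 70.3 kcal/mol in electronic energy at B3LYP-D3/TZVP in the gas phase (above the reactant as the data set optimised it on its own).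

How do the two sides compare? The calculation gives a reaction energy of 24.1 kcal/mol in electronic energy at B3LYP-D3/TZVP in the gas phase (between the molecules of the two sides, each as the data set optimised it on its own).

And the way back, ketene to enaminone? For that the calculation gives a 46.2 kcal/mol reverse barrier in electronic energy at B3LYP-D3/TZVP in the gas phase (above the product as the data set optimised it on its own).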